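The forecaster thought first of the two adjacent carbonyl carbons in the five-membered ring. It expected that pair to be the weak spot of the molecule.

The step as drawn is `C[C:6]1=[C:3](c2ccccc2Cl)[N:9](C)[C:1](=[O:2])[C:8]1=O>>C[C:6](/[C:3](c1ccccc1Cl)=[N:9]/C)=[C:8]=O.[C-:1]#[O+:2]`. The step drawn here, read from left to right, is a loss of carbon monoxide from a pyrrole-2,3-dione to an imidoylketene.

What do the structures themselves say? C1 is joined to N9, to C8 and to O2 in the ring of the reactant. N9-C1 and C1-C8 break, and C1 leaves with O2 as carbon monoxide. The four atoms left from the ring open into a chain. C1-O2 rises to a triple bond, N9-C3 rises to a double bond, C6-C3 drops to a single bond, and C8-C6 rises to a double bond, so C8 ends as the ketene carbon with its oxygen still attached. A methyl group stands on N9, another stands on C6, and a chlorophenyl group stands on C3.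

How should the two breaking bonds differ? The forecaster reasoned that C1-C8 should be weak because two electron-poor carbonyl centres would repel each other. It thought that N9-C1 would be the stronger bond because the nitrogen lone pair should lend it substantial double-bond character.

What should that mean for the geometry at the top of the path? The forecaster pictured a transition state with C1-C8 stretched a great deal. It pictured N9-C1 stretched by a small amount. The forecaster argued that a ketene should grow at C8 while the nitrogen would keep its hold on C1 through the lone pair.

How high should the climb be? The forecaster judged that the stable triple bond of carbon monoxide would make the step accessible on heating. It judged that the lost donation from nitrogen and the stretching of two bonds would cost energy.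

Where on the path should the transition state stand? The forecaster concluded that it would be central, midway in geometry and in energy.

The calculation takes up these questions in turn, beginning with the amide bond. The optimised reactant shows an N9-C1 distance of 1.39 Å at the reactant end of the path. Next comes an N9-C1 distance of 2.10 Å at the transition state. The forecast of 1.55 Å for N9-C1 came out 0.55 Å too short.

The bond between the two carbonyl carbons is the second distance to settle. The optimised reactant has a C1-C8 distance of 1.57 Å at the reactant end of the path. The path then arrives at a C1-C8 distance of 2.30 Å at the transition state. The forecast of 2.20 Å for C1-C8 came out 0.10 Å too short, which counts as a hit.

What happens to the electrons on the way? The charges are IAO charges and the bond orders are of Wiberg's kind, in the IAO basis. At the carbon that leaves, the calculation has C1 with a charge of 0.37 e at the reactant end of the path, next to C1 with a charge of 0.17 e at the transition state. The neighbouring carbonyl carbon appears as C8 with a charge of 0.30 e at the reactant end of the path, next to C8 with a charge of 0.43 e at the transition state.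

How much of each bond is left at the top of the path? The two breaking bonds show an N9-C1 bond order of 0.31 and a C1-C8 bond order of 0.22. Elsewhere in the skeleton the computed structure carries an N9-C3 bond order of 1.70, a C8-C6 bond order of 1.50 and a C6-C3 bond order of 1.14. The leaving fragment has a C1-O2 bond order of 2.33.

Where, then, does the transition state stand? N9-C1 stands at 75% of its change in bond order, and C1-C8 stands at 74% of its change in bond order. Over both bonds, the two breaking bonds have made 74% of their change in bond order on average. The blind forecast that the transition state would be central does not hold: this is a late transition state.

The last question is the height of the path. Barriers are counted from the minimum at the reactant end of the path; unless something else is named they are given in electronic energy, in the gas phase, at B3LYP-D3(BJ)/def2-SVP. The path has a single stage. For the whole step the calculation has a reaction energy of 40.4 kcal/mol in electronic energy between the minima at the two ends of the path at B3LYP-D3(BJ)/def2-SVP in the gas phase. The climb itself is a barrier in electronic energy above the minimum at the reactant end of the path at B3LYP-D3(BJ)/def2-SVP in the gas phase that comes to 49.5 kcal/mol. The blind forecast of 33.0 kcal/mol for the barrier in electronic energy above the minimum at the reactant end of the path at B3LYP-D3(BJ)/def2-SVP in the gas phase came out 16.5 kcal/mol too low. B3LYP-D3(BJ)/def2-SVP puts this step's reaction energy too high: on the same geometries ωB97M-V/def2-TZVP gives +31.8 kcal/mol.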